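`CC(C)(c1c(F)c(F)c(F)c(F)c1F)[C:4]#[CH:5].C[S:2][OH:7]>>CC(C)(c1c(F)c(F)c(F)c(F)c1F)[C:4](=[CH2:5])[S@@:2](C)=[O:7]`

`CC(C)(c1cccc(Cl)c1)[C:4]#[CH:5].C[S:2][OH:7]>>CC(C)(c1cccc(Cl)c1)[C:4](=[CH2:5])[S@@:2](C)=[O:7]`

The pair shown is made of two reactions of a single class: each time, from left to right as drawn, a syn addition of a sulfenic acid to an alkyne over five centres, giving the vinyl sulfoxide.

One thing differs between the two drawings: the aryl ring, which gives each member its name. In the pentafluorophenyl member, fluorine stands on all five ring carbons open to a substituent. In the 3-chlorophenyl member, the ring has one chlorine, meta to the ring carbon that carries the side chain, and hydrogen on the other four.

Now the left-hand side of each reaction: two molecules. One is a terminal alkyne, with C4 triple-bonded to C5. C5 carries its own hydrogen, and C4 is bonded to a quaternary carbon that bears two methyl groups and the aryl ring. The other molecule is the sulfenic acid: S2 carries a methyl group and O7, and O7 carries H7.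

The right-hand side is one molecule, the vinyl sulfoxide. Same bond changes in both members. C4-S2 forms. C5-H7 forms, which makes C5 a methylene end. O7-H7 is lost. C5-C4 is drawn as a double bond here, and sulfur and oxygen are now joined by a double bond.

Where the changed group sits: the aryl ring is bonded to the quaternary carbon, and that carbon is bonded to C4. One carbon therefore lies between the ring and C4, on both sides of each reaction.

The same structures, optimised at B3LYP-D3(BJ)/def2-SVP, are used for both kinds of energy, and the harmonic frequencies come from that level; the level B3LYP-D3(BJ)/def2-SVP and the gas phase are common to the four reaction energies; one definition serves both members: right-hand side less left-hand side, taken between the separate, relaxed molecules of the two sides; two reaction energies within 1.0 kcal/mol of each other are too close to call; otherwise the more negative one is named as the lower; each free energy is that of ideal gases at 1 atm and 298.15 K; a product that is one molecule has less free motion than the two reactants had, and only the free energy counts that loss of entropy.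

In electronic energy the pentafluorophenyl member shows a reaction energy of -28.2 kcal/mol, the 3-chlorophenyl member one of -27.6 kcal/mol; the two differ by 0.6 kcal/mol: too close to call.

In free energy, -12.3 kcal/mol is computed as the reaction energy of the pentafluorophenyl member, -10.7 kcal/mol as that of the 3-chlorophenyl member; the difference comes to 1.6 kcal/mol, and the lower value belongs to the pentafluorophenyl member.

Run the 3-chlorophenyl member's reaction forwards and the pentafluorophenyl member's backwards, on paper: the energy of that exchange is the 3-chlorophenyl member's reaction energy less the pentafluorophenyl member's.

The step from electronic energy to free energy changes the reaction energy of the pentafluorophenyl member by +15.9 kcal/mol and that of the 3-chlorophenyl member by +16.9 kcal/mol; that takes the difference from +0.6 kcal/mol to +1.6 kcal/mol: a change of 1.0 kcal/mol.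

From 172 reactions of this class 217 pairs were formed and counted: the median sizes are 14.9 kcal/mol for the shift of a reaction energy and 0.4 kcal/mol for the change of a difference; in eight pairs out of ten the change stays at 0.8 kcal/mol or less; of 144 pairs with a lower member in electronic energy, that member is still the lower in free energy in 135, the other one in none, and the call is too close in 9; this pair is one of the pairs counted for the class.

For one more pair from the class, carry the difference in electronic energy over unchanged; eight times out of ten the difference in free energy lies within 0.8 kcal/mol of that; the lower member stays the lower in 135 of 144 pairs that can be ranked; one reaction energy alone shifts by 14.9 kcal/mol in the median, at least double the 0.4 kcal/mol of a difference; what is measured is the change of the kind of energy, not the error of the harmonic treatment.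

Carried over unchanged, this pair's difference would be off by 1.0 kcal/mol, outside the 0.8 kcal/mol allowed; no ranking can be given in electronic energy; in free energy the pentafluorophenyl member is the lower.

How often such an estimate holds was counted on some computed cases of the class; for further cases it may hold less often.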